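In `Fc1ccc([C:7]#[N+:4][O-:2])cc1` the fluorophenyl ring stands on C7, and C7 is triply bonded to N4, which carries the positive formal charge and holds O2, the atom with the negative one. In `FC(F)(F)[C:9]#[CH:8]` the trifluoromethyl group stands on C9, and C8, the other end of the triple bond, bears a hydrogen. The step as drawn is `Fc1ccc([C:7]#[N+:4][O-:2])cc1.FC(F)(F)[C:9]#[CH:8]>>Fc1ccc(-[c:7]2[n:4][o:2][cH:8][c:9]2C(F)(F)F)cc1`. The step drawn here, read from left to right, is a 1,3-dipolar cycloaddition of a nitrile oxide to an alkyne. Two new bonds are drawn, C7-C9 and O2-C8, and they close a five-membered ring in `Fc1ccc(-[c:7]2[n:4][o:2][cH:8][c:9]2C(F)(F)F)cc1`. In that ring the trifluoromethyl group stands on C9, and C8 bears its hydrogen.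

The forecaster reasoned that the trifluoromethyl group should lower the empty orbital of the alkyne. It reasoned that the filled orbital of the dipole would find a good partner in that empty orbital. The forecaster expected the fluorophenyl group to leave the dipole neither strongly raised nor lowered. It expected one concerted step. The trifluoromethyl group was thought to bring the barrier toward the lower end of its range. For the whole step, the forecaster reasoned that two pi bonds would be traded for two new sigma bonds. It expected the new ring to add a further gain.

In what comes next, energies are given in electronic energy at ωB97M-V/def2-TZVP//B3LYP-D3(BJ)/def2-SVP in the gas phase and a barrier is counted from the separated molecules, unless something else is named. The calculation finds a barrier that comes to 10.5 kcal/mol above the separated molecules, in electronic energy at ωB97M-V/def2-TZVP//B3LYP-D3(BJ)/def2-SVP in the gas phase. Concerning the height of the saddle point, the blind forecast of 12.0 kcal/mol for the barrier in electronic energy above the separated molecules at ωB97M-V/def2-TZVP//B3LYP-D3(BJ)/def2-SVP in the gas phase came out 1.5 kcal/mol too high, which counts as a hit.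

A review must still ask which barrier is meant, and the first question is the kind of energy. The zero-point correction gives a barrier that comes to 11.0 kcal/mol above the separated molecules, in electronic energy with zero-point energy at ωB97M-V/def2-TZVP//B3LYP-D3(BJ)/def2-SVP in the gas phase. The enthalpy count shows a barrier that comes to 10.7 kcal/mol above the separated molecules, in enthalpy at ωB97M-V/def2-TZVP//B3LYP-D3(BJ)/def2-SVP in the gas phase. The free energy of activation is the difference in free energy between the saddle point and the starting species, the quantity that enters the rate of a step. For this step the free-energy count stands at a barrier that comes to 22.2 kcal/mol above the separated molecules, in free energy (harmonic, 1 atm) at ωB97M-V/def2-TZVP//B3LYP-D3(BJ)/def2-SVP in the gas phase. The treatment of low modes enters next, with a barrier that comes to 23.5 kcal/mol above the separated molecules, in free energy (low modes after Grimme, 1 atm) at ωB97M-V/def2-TZVP//B3LYP-D3(BJ)/def2-SVP in the gas phase. The standard state is a further choice, and it appears in a barrier that comes to 20.3 kcal/mol above the separated molecules, in free energy (harmonic, 1 M) at ωB97M-V/def2-TZVP//B3LYP-D3(BJ)/def2-SVP in the gas phase. Both choices appear at once in a barrier that comes to 21.6 kcal/mol above the separated molecules, in free energy (low modes after Grimme, 1 M) at ωB97M-V/def2-TZVP//B3LYP-D3(BJ)/def2-SVP in the gas phase.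

The second question is where the count begins. Starting from the complex, the calculation has a barrier that comes to 16.1 kcal/mol above the complex of the two partners, in electronic energy at ωB97M-V/def2-TZVP//B3LYP-D3(BJ)/def2-SVP in the gas phase. The free-energy count from that complex shows a barrier that comes to 18.0 kcal/mol above the complex of the two partners, in free energy (harmonic, 1 atm) at ωB97M-V/def2-TZVP//B3LYP-D3(BJ)/def2-SVP in the gas phase.

There remains the question of where the step leads. The path ends with a -83.2 kcal/mol reaction energy between the minima at the two ends of the path, in electronic energy at ωB97M-V/def2-TZVP//B3LYP-D3(BJ)/def2-SVP in the gas phase. The geometry level gives a -78.5 kcal/mol reaction energy between the minima at the two ends of the path, in electronic energy at B3LYP-D3(BJ)/def2-SVP in the gas phase. The relaxed molecules show a -88.9 kcal/mol reaction energy between the separate, relaxed molecules of the two sides, in electronic energy at ωB97M-V/def2-TZVP//B3LYP-D3(BJ)/def2-SVP in the gas phase. The blind forecast of -65.0 kcal/mol for the reaction energy in electronic energy between the separate, relaxed molecules of the two sides at ωB97M-V/def2-TZVP//B3LYP-D3(BJ)/def2-SVP in the gas phase came out 23.9 kcal/mol too high.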